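`C[C:6]#[N+:2][S-:1].FC(F)(F)Oc1ccc([C:9]#[N:4])cc1`

A methyl group sits on C6 of `C[C:6]#[N+:2][S-:1]`, and that carbon carries nothing else beside its triple bond to N2. The partner, `FC(F)(F)Oc1ccc([C:9]#[N:4])cc1`, has a benzene ring on C9, with a trifluoromethoxy group on that ring at the position para to C9. The two give `C[c:6]1[n:2][s:1][c:9](-c2ccc(OC(F)(F)F)cc2)[n:4]1`. As drawn, from left to right, this step is a 1,3-dipolar cycloaddition of a nitrile sulfide to a nitrile.

In the nitrile sulfide the reacting atoms form a chain of three: C6, N2 and S1. As drawn, N2 bears the positive formal charge and S1 the negative one, and N2 is the one neighbour of S1. In the nitrile the reacting atoms are C9 and N4, joined by a triple bond. N4 is the end atom and bears no group, while the benzene ring and its trifluoromethoxy group stand on the C9 side. Neither molecule has a hydrogen on any reacting atom; the nearest hydrogens are those of the methyl group on C6 and those of the benzene ring.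

Two bonds form. C6-N4 joins the methyl-bearing carbon of the nitrile sulfide to the nitrogen of the nitrile. S1-C9 joins the sulfur to the nitrile carbon that holds the benzene ring. No bond breaks. C6-N2 and N4-C9, each drawn as a triple bond in the starting molecules, are ring bonds in the product.

What is new in the product is a five-membered ring of one sulfur, two nitrogens and two carbons, with no formal charges, carrying the methyl group on one ring carbon and the substituted benzene ring on the other.

Electronic energies in the gas phase, barriers from the separated molecules; both levels on geometries from B3LYP-D3(BJ)/def2-SVP. This step's barrier is 3.3 kcal/mol at B3LYP-D3(BJ)/def2-SVP and 6.0 kcal/mol at B3LYP-D3(BJ)/def2-TZVP: it moves by +2.7 kcal/mol. The 30 steps of its class computed alike show +3.0 kcal/mol in the median for that change, eight of ten between +2.1 kcal/mol and +3.5 kcal/mol: this step lies inside that span. A next step of this class computed alike: its barrier at B3LYP-D3(BJ)/def2-SVP plus the class's median, give or take 0.9 kcal/mol, is what to expect at B3LYP-D3(BJ)/def2-TZVP: it held in eight of ten or more of these steps. For this step the sum is 6.3 kcal/mol and the barrier at B3LYP-D3(BJ)/def2-TZVP 6.0 kcal/mol: 0.3 kcal/mol apart, within the allowance; with nothing added the two barriers lie 2.7 kcal/mol apart; this step is itself among the 30 steps counted.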